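`c1cncc([C:8]2=[CH:2][C@@H:5]([SiH3:3])[CH:7]=[CH:1]2)c1`

A silyl group and one hydrogen stand on C5 of the five-membered carbon ring in `c1cncc([C:8]2=[CH:2][C@@H:5]([SiH3:3])[CH:7]=[CH:1]2)c1>>c1cncc([C:8]2=[CH:1][C@H:7]([SiH3:3])[CH:5]=[CH:2]2)c1`. The silicon of that group is Si3, and it carries three hydrogens. C5 is the one saturated carbon of the ring, and its two ring neighbours are C2 and C7, each with one hydrogen. The step drawn here, read from left to right, is a [1,5]-sigmatropic shift of a silyl group around a cyclopentadiene ring.

Where are the double bonds of the ring? C2 is double-bonded to C8, and C7 is double-bonded to C1. The two double bonds are linked through the single bond between C8 and C1, and C5 closes the ring between C2 and C7.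

What else is attached to the ring? C1 bears one hydrogen. C8 bears a pyridine ring, joined through a carbon with one further carbon between it and the pyridine nitrogen. C8 therefore stands next to C2 and C1, and its substituent is one atom removed from C5.

Which bonds to silicon change? Si3-C5 breaks and Si3-C7 forms. The silyl group leaves C5 for the adjacent ring carbon C7, and C5 and C7 remain joined by a single bond.

What becomes of the ring's double bonds? C7-C1 drops to a single bond, and C8-C2 drops to a single bond. C5-C2 rises to a double bond, and C1-C8 rises to a double bond.

What is new in the product? C7 is now the saturated ring carbon and bears the silyl group and one hydrogen, while C5 bears one hydrogen as a member of a double bond.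

Electronic energies in the gas phase, barriers from the reactant at its lowest located minimum; both levels on geometries from B3LYP-D3(BJ)/def2-SVP. From M06-2X/def2-TZVP to ωB97M-V/def2-TZVP this step's barrier goes from 11.7 kcal/mol to 12.8 kcal/mol: by +1.1 kcal/mol. That move has a median of +1.0 kcal/mol in its class (212 steps computed alike) and runs from +0.7 kcal/mol to +1.1 kcal/mol in eight of ten: this step lies at the upper edge of that span. For a next step of this class computed alike: add the class's median to the barrier at M06-2X/def2-TZVP and allow for 0.3 kcal/mol: so near the sum came to the barrier at ωB97M-V/def2-TZVP in eight of ten or more of these steps. This step's own sum, 12.7 kcal/mol, misses its barrier at ωB97M-V/def2-TZVP by 0.1 kcal/mol: within the allowance.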